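What stands on the reacting atoms in `O=C[C:3]([CH:8]=[CH2:4])=[CH2:7].FC(F)[CH:1]=[O:9]>>O=C[C:3]1=[CH:8][CH2:4][C@H:1](C(F)F)[O:9][CH2:7]1`? A formyl group stands on C3, the carbon that joins C7 and C8, and C7 and C4 are the two methylene ends. On the other partner a difluoromethyl group stands on C1, the carbonyl carbon bonded to O9. The step drawn here, read from left to right, is a hetero-Diels-Alder reaction of a diene with a heterodienophile. Which bonds must change? C4-C1 and C7-O9 form, C8-C3 rises to a double bond, and C4-C8, C3-C7 and C1-O9 each drop to a single bond. The product is a ring of six atoms: C1, O9, C7, C3, C8 and C4.

What could be said from these drawings alone? The forecaster reasoned that a carbonyl is a poor dienophile. The forecaster argued that the difluoromethyl group pulls density from C1, which should lower the barrier. The formyl group on the diene was thought to cancel part of that gain. The forecaster reasoned that two pi bonds become two sigma bonds, so the closure should run downhill. It reasoned that the loss of a strong carbonyl pi bond should make the closure release less energy than an all-carbon one.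

The transition state in question is endo with respect to the difluoromethyl group, and its reacting atoms form a ring of six atoms. How high does it stand? Any number needs its terms: here the level is ωB97M-V/def2-TZVP//B3LYP-D3(BJ)/def2-SVP in the gas phase, energies are told in electronic energy and a barrier is measured from the separated molecules, save where something else is named. The calculation finds a 16.8 kcal/mol barrier at ωB97M-V/def2-TZVP//B3LYP-D3(BJ)/def2-SVP in the gas phase, in electronic energy, above the separated molecules. The blind forecast of 22.0 kcal/mol for the barrier in electronic energy above the separated molecules at ωB97M-V/def2-TZVP//B3LYP-D3(BJ)/def2-SVP in the gas phase proved 5.2 kcal/mol too high.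

Where else can the count begin? The two partners also form a complex, and counting from it yields a 21.9 kcal/mol barrier at ωB97M-V/def2-TZVP//B3LYP-D3(BJ)/def2-SVP in the gas phase, in electronic energy, above the complex of the two partners. How far apart do the two zeros lie at the level of the geometries? Counted from the complex of the two partners the barrier in electronic energy at B3LYP-D3(BJ)/def2-SVP in the gas phase is 7.0 kcal/mol higher than counted from the separated molecules. Keep basis-set superposition in mind: with a double-zeta basis, partners that sit close use each other's basis functions, so the complex and the saddle point both come out a few kcal/mol too low relative to the separated molecules.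

What happens when the geometries stay and the method changes? With the saddle point and the minima on both sides kept as optimised at B3LYP-D3(BJ)/def2-SVP, the barrier in electronic energy above the separated molecules in the gas phase comes to 11.2 kcal/mol at B3LYP-D3(BJ)/def2-SVP, 10.2 kcal/mol at B3LYP-D3(BJ)/6-31G(d), 14.8 kcal/mol at M06-2X/6-311+G(d,p), 16.5 kcal/mol at ωB97X-D/6-311+G(d,p) and 16.8 kcal/mol at ωB97M-V/def2-TZVP. Each can be set against the level of the geometries: going from B3LYP-D3(BJ)/def2-SVP to B3LYP-D3(BJ)/6-31G(d)//B3LYP-D3(BJ)/def2-SVP, in electronic energy in the gas phase, moves the barrier, counted from the separated molecules, by 1.0 kcal/mol: the two values count as about the same. Next, going from B3LYP-D3(BJ)/def2-SVP to M06-2X/6-311+G(d,p)//B3LYP-D3(BJ)/def2-SVP, in electronic energy in the gas phase, raises the barrier, counted from the separated molecules, by 3.6 kcal/mol. Then going from B3LYP-D3(BJ)/def2-SVP to ωB97X-D/6-311+G(d,p)//B3LYP-D3(BJ)/def2-SVP, in electronic energy in the gas phase, raises the barrier, counted from the separated molecules, by 5.3 kcal/mol.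

And the medium? At B3LYP-D3(BJ)/def2-SVP, in electronic energy, a conductor-like polarizable continuum model of acetonitrile in place of the gas phase moves the barrier, counted from the separated molecules, by 0.5 kcal/mol: the two values count as about the same, while at B3LYP-D3(BJ)/def2-SVP, in electronic energy, the SMD (solvation model based on density) continuum model of acetonitrile in place of the gas phase lowers the barrier, counted from the separated molecules, by 1.3 kcal/mol. For the other solvent, at B3LYP-D3(BJ)/def2-SVP, in electronic energy, a conductor-like polarizable continuum model of toluene in place of the gas phase moves the barrier, counted from the separated molecules, by 0.3 kcal/mol: the two values count as about the same, while at B3LYP-D3(BJ)/def2-SVP, in electronic energy, the SMD (solvation model based on density) continuum model of toluene in place of the gas phase moves the barrier, counted from the separated molecules, by 0.7 kcal/mol: the two values count as about the same.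

Where does the step lead? The step ends with a reaction energy of -24.2 kcal/mol at ωB97M-V/def2-TZVP//B3LYP-D3(BJ)/def2-SVP in the gas phase, in electronic energy, between the minima at the two ends of the path. The path also shows a reaction energy of -23.1 kcal/mol at B3LYP-D3(BJ)/def2-SVP in the gas phase, in electronic energy, between the minima at the two ends of the path. The two sides show a reaction energy of -37.6 kcal/mol at ωB97M-V/def2-TZVP//B3LYP-D3(BJ)/def2-SVP in the gas phase, in electronic energy, between the separate, relaxed molecules of the two sides. The blind forecast of -23.0 kcal/mol for the reaction energy in electronic energy between the separate, relaxed molecules of the two sides at ωB97M-V/def2-TZVP//B3LYP-D3(BJ)/def2-SVP in the gas phase proved 14.6 kcal/mol too high.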